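Which groups sit at the reacting atoms? In `CC[n:7]1[n:4][c:5](C)[o:9][c:2]1=O>>CC[N-:7][N+:4]#[C:5]C.O=[C:2]=[O:9]`, an ethyl group sits on N7, a methyl group sits on C5, and C2 carries a carbonyl oxygen and is bonded to the ring oxygen O9. As drawn, from left to right, this step is a loss of carbon dioxide from a 1,3,4-oxadiazol-2(3H)-one to a nitrile imine.

What does the reactant look like? It is a ring of five atoms, N7, N4, C5, O9 and C2, with C5-N4 drawn as a double bond.

Which bonds break? Two do, C5-O9 and N7-C2, and no new bond forms. C2-O9 rises to a double bond, which gives `O=C=O`.

What is the other product? It is the open chain `C[C:5]#[N+:4][N-:7]CC`. C5-N4 rises to a triple bond there, N4 bears a positive formal charge, and N7 bears a negative one.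

The barriers told here are electronic energies, all at B3LYP-D3(BJ)/def2-SVP; every structure stays as optimised in the gas phase; a solvent model changes the energy alone; the zero of every barrier is the reactant at its lowest located minimum. For this step a barrier of 54.9 kcal/mol in the gas phase stands beside one of 49.1 kcal/mol in a conductor-like polarizable continuum model of acetonitrile, and the shift is -5.8 kcal/mol. Among the steps counted for the class, 111 in all, the shift of the barrier has -4.0 kcal/mol as its median and -5.4 kcal/mol to -2.7 kcal/mol as the span of eight in ten; this step is one of the counted; it lies below that span. For a further step that belongs to this class, to get the barrier in the conductor-like model of acetonitrile, take 4.0 kcal/mol off the one in the gas phase; the margin on that is 1.4 kcal/mol, the farthest that the span runs from its median; no error of a continuum model is in that margin, only the spread of the shift. This step's barrier by the rule is 54.9 kcal/mol less 4.0 kcal/mol, which is 50.9 kcal/mol, beside 49.1 kcal/mol computed in the conductor-like model of acetonitrile, so that 1.8 kcal/mol lies between the two, outside the margin; with nothing taken off the gap would be 5.8 kcal/mol.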